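`C[c:5]1[n:11][n:4][cH:7][n:8][n:10]1.CC(C)(C)[C:1]#[CH:6]>>CC(C)(C)[C:1]1=[CH:6][C@@:5]2(C)[N:11]=[N:4][C@@H:7]1[N:8]=[N:10]2`

`C[c:5]1[n:11][n:4][cH:7][n:8][n:10]1.c1cncc([C:1]#[CH:6])c1>>C[C@@:5]12[N:11]=[N:4][C@@H:7]([N:8]=[N:10]1)[C:1](c1cccnc1)=[CH:6]2`

Each of the two reactions drawn here, read from left to right, is a Diels-Alder reaction of an azine with an alkyne.

The azine is the same in the tert-butyl member and the 3-pyridyl member: a six-membered aromatic ring of four nitrogen atoms and two carbon atoms. Its ring atoms run C5, N11, N4, C7, N8, N10, with a methyl group on C5 and a hydrogen on C7. The partner in each member is a terminal alkyne, with C1 joined to C6 by a triple bond and a hydrogen on C6. In both members, two new bonds form across the azine: C5-C6 and C7-C1. No bond is drawn as breaking. C6-C1 becomes a double bond, N10-N8 and N11-N4 each rise to a double bond, and C5-N10, C5-N11, N8-C7 and N4-C7 each drop to a single bond. The one group that is changed stands on C1, an atom that takes on a new bond. In the tert-butyl member, C1 carries a quaternary carbon with three methyl groups. In the 3-pyridyl member, it carries a carbon of a six-membered aromatic ring, and one ring carbon lies between that attachment point and the ring nitrogen. Each product is bicyclic: C5 and C7 are linked by three two-atom bridges, N11-N4, N10-N8 and C6-C1, each drawn as a double bond.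

Each structure is the one optimised in the gas phase, with the solvent model added by a single-point calculation; the two barriers have the same kind of zero: the separated molecules; at 1.0 kcal/mol or less a gap counts as too close to call; every barrier below is an electronic energy at B3LYP-D3(BJ)/def2-SVP.

The barriers in the gas phase are 13.6 kcal/mol for the tert-butyl member and 14.3 kcal/mol for the 3-pyridyl member; at 0.7 kcal/mol apart the two are too close to call.

In a conductor-like polarizable continuum model of acetonitrile the calculation gives 13.6 kcal/mol for the tert-butyl member and 14.9 kcal/mol for the 3-pyridyl member; the gap is 1.3 kcal/mol, and the lower barrier is the tert-butyl member's.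

The change from the gas phase to the conductor-like model of acetonitrile moves the tert-butyl member's barrier by 0.0 kcal/mol and the 3-pyridyl member's by +0.6 kcal/mol; with its sign, as the 3-pyridyl member's barrier less the tert-butyl member's, the gap reads +0.7 kcal/mol and then +1.3 kcal/mol: a move of 0.6 kcal/mol.

Across 50 counted pairs of 50 reactions in this class, by size, the median move is 0.4 kcal/mol for a barrier and 0.6 kcal/mol for a gap, and eight gaps of ten move by 1.1 kcal/mol or less; among the 22 pairs with a called gap in the gas phase the order is the same in the conductor-like model of acetonitrile for 14, the other way round for 1 and too close to call for 7; this pair is among those counted.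

For a further pair of this class, the gap in the gas phase carries over to the conductor-like model of acetonitrile as it is, within 1.1 kcal/mol in eight cases of ten; the barriers themselves move no further in this class: 0.4 kcal/mol in the median against 0.6 kcal/mol; none of these numbers says how accurate the continuum model is.

The gap of this pair moves by 0.6 kcal/mol, which lies within the 1.1 kcal/mol that covers eight cases of ten; in the gas phase the two are too close to call; in the conductor-like model of acetonitrile the tert-butyl member has the lower barrier.

How often such an estimate holds was counted on some computed cases of the class; for further cases it may hold less often.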